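How high is the barrier for this hydride step on cobalt? We chalk up the complex, a cobalt hydride of a vinylthienyl deoxyuridine, and follow it to its alkyl form: `[CoH:1]<-1(<-[CH:2](c2ccc(s2)-c2c([nH]c(n([C@@H]3O[C@H](CO)[C@H](C3)O)c2)=O)=O)=[CH2:4]1)(<-[P:3](c1ccccc1)(C)C)(<-[C-:6]#[O+])<-[C-]#[O+]>>[Co:1](<-[C-:6]#[O+])(<-[C-]#[O+])(<-[P:3](C)(C)c1ccccc1)[CH2:4][CH2:2]c1sc(-c2c(=O)[nH]c(n([C@H]3C[C@H](O)[C@H](O3)CO)c2)=O)cc1`. Co1 holds H1 and the alkene C2-C4 side-on, and the thienyl ring on C2 carries the nucleoside. What happens here is a hydride shift from cobalt to the inner carbon of a bound alkene. At the start Co1 holds dimethylphenylphosphine and two carbon monoxide ligands. The source of energies and coordinates is the neural network potential OrbMol v2; OrbMol v2 was fitted to ωB97M-V/def2-TZVPD, and a small network trained at that level on similar steps corrected both geometries and energies. C2-H1 forms, and Co1-H1 and Co1-C2 pass into an agostic contact.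

The forecaster had the structures, the type of step, the method and a remark on the start, and no number. The forecaster saw a saturated hydride holding its alkene side-on turn into an electron-short alkyl with an open site, and it expected the new C2-H1 bond or a neighbouring bond to lean back toward the metal and repay part of that loss. It reasoned that the thienyl group lost its conjugation with the alkene on insertion, which counted against the step, while a weakly held aryl alkene and a strong new carbon-hydrogen bond counted for it, and it judged the balance roughly even, tipping slightly downhill. It reasoned that the barrier held a turning cost and a reaching cost, with the alkene turning into the plane of the Co1-H1 bond and giving up some back-donation from the metal, and with H1 reaching C2, crowded by the thienyl group and lying near the bulky phosphine. It reasoned that the electron-rich phosphine added a little to the turning cost, and it expected the distant nucleoside to do little. It pictured a saddle point fairly early to middling and strongly assisted by the metal, with Co1-H1 only modestly stretched, C2-H1 still long and H1 bridging Co1 and C2.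

Now we turn to the calculation. Counting starts at the starting form, in gas-phase electronic energy. We land on a saddle point 8.9 kcal/mol above the start. A single initial conformer underlies the barrier. The guess for the barrier, 10.5 kcal/mol, proved 1.6 kcal/mol too high. Counted from the start, the final form is 4.7 kcal/mol higher. The guess of -2.0 kcal/mol for the end minus the start proved 6.7 kcal/mol too low. That leaves us with a barrier of 4.2 kcal/mol for the way back.

Let us follow H1 as it leaves the metal. Co1-H1 is 1.47 Å in the reactant form, 1.51 Å in the transition state and 1.71 Å in the product form. For Co1-H1 in the transition state the forecast was 1.55 Å, 0.04 Å too long. Next we take the bond that H1 enters. C2-H1 is 1.55 Å in the transition structure and 1.17 Å in the product form. For C2-H1 at the saddle the forecast came to 1.62 Å, 0.07 Å too long. We write the angle at H1 beside it: the angle Co1-H1-C2 measures 86° at the saddle.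

Then we go to the carbons of the alkene. Co1-C2 is 2.08 Å in the reactant form, 2.09 Å at the saddle point and 2.18 Å in the product form. Co1-C4 is 2.01 Å in the transition structure and 1.95 Å in the product form. In the reactant form C2-C4 is 1.40 Å, at the transition state 1.43 Å, in the product form 1.50 Å. At the start the alkene lies across the line from Co1 to H1, and at the saddle point it is still partly turned. On the ligand side of the board, we add the carbonyl and the phosphine. At the transition state Co1-C6 measures 1.76 Å; it is 1.80 Å in the reactant form and 1.74 Å in the product form. On Co1, P3 starts beside H1, and at the end it still stands beside H1. We finish the picture at the alkyl end. At the end H1 and C2 are held by Co1 in an agostic contact that is not drawn.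

We add our margin notes. One arrangement of the ligands was computed, and no other reactive group of the molecule was examined. All three points were calculated as singlets. Zero-point energy is left out of the electronic energies, and a hydrogen moves in this step. Which carbon ends on cobalt was set by the drawing and not found by the calculation.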